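`C[C:1](O)([NH:9][CH:8]=[O:6])[CH2:7]O`

Student: How high is the barrier for this fragmentation, and how does the number depend on the level at which it is evaluated?

Tutor: Let us begin with the bonds. C8-H8 breaks, C1-C7 breaks and N9-C8 breaks, while C7-H8 forms. Written out, the step is `C[C:1](O)([NH:9][CH:8]=[O:6])[CH2:7]O>>[O+:6]#[C-:8].[H]/[N:9]=[C:1](/C)O.O[CH3:7]`. The reactant `C[C:1](O)([NH:9][CH:8]=[O:6])[CH2:7]O` carries on C1 a methyl group, a hydroxyl group, the hydroxymethyl carbon C7 and the nitrogen N9, and N9 in turn bears the formyl carbon C8 with its hydrogen H8 and its oxygen O6. Follow H8. It leaves C8 and ends on C7, and C7, cut off from C1, departs with its hydroxyl group as `CO`. The formyl carbon has then given up its hydrogen and its nitrogen, the C8-O6 double bond rises to a triple bond, and what remains is `[C-]#[O+]`. Between C1 and N9 the drawn single bond rises to a double bond, which gives `[H]/N=C(/C)O`. One molecule thus becomes three.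

At the saddle point, five of the six named atoms form a ring, and one of the changing bonds lies outside that ring. Going round, the ring atoms are C1, C7, H8, C8 and N9. O6 is the labelled atom left over, attached to C8 from outside.

Three bonds are to be broken and only one is made as drawn. What does such a step cost? Does the energy of the three fragments lie above or below that of the reactant? And how does the answer look when other levels are applied to the same structures?

To speak of energies we need a convention: energies are given in electronic energy at B3LYP-D3(BJ)/def2-SVP in the gas phase, unless something else is named, and a barrier is counted from the minimum at the reactant end of the path. All structures, the saddle point and the minima on either side of it, were optimised at B3LYP-D3(BJ)/def2-SVP, and every other level is a single point on them. For the climb the optimisation itself yields an 84.5 kcal/mol barrier in electronic energy above the minimum at the reactant end of the path at B3LYP-D3(BJ)/def2-SVP in the gas phase. Across the whole step it finds a 20.4 kcal/mol reaction energy in electronic energy between the minima at the two ends of the path at B3LYP-D3(BJ)/def2-SVP in the gas phase.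

Now the other levels, one after another. Take away the dispersion term and keep everything else, and the calculation gives an 85.0 kcal/mol barrier in electronic energy above the minimum at the reactant end of the path at B3LYP/def2-SVP//B3LYP-D3(BJ)/def2-SVP in the gas phase. As for the shift, going from B3LYP-D3(BJ)/def2-SVP to B3LYP/def2-SVP//B3LYP-D3(BJ)/def2-SVP, in electronic energy in the gas phase, moves the barrier, counted from the minimum at the reactant end of the path, by 0.5 kcal/mol, which counts as about the same. The reaction energy there is a 17.5 kcal/mol reaction energy in electronic energy between the minima at the two ends of the path at B3LYP/def2-SVP//B3LYP-D3(BJ)/def2-SVP in the gas phase.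

The next level has a 91.6 kcal/mol barrier in electronic energy above the minimum at the reactant end of the path at M06-2X/def2-TZVP//B3LYP-D3(BJ)/def2-SVP in the gas phase. Going from B3LYP-D3(BJ)/def2-SVP to M06-2X/def2-TZVP//B3LYP-D3(BJ)/def2-SVP, in electronic energy in the gas phase, raises the barrier, counted from the minimum at the reactant end of the path, by 7.0 kcal/mol. For the fragments against the reactant it has an 18.3 kcal/mol reaction energy in electronic energy between the minima at the two ends of the path at M06-2X/def2-TZVP//B3LYP-D3(BJ)/def2-SVP in the gas phase.

The remaining level comes out with a 91.6 kcal/mol barrier in electronic energy above the minimum at the reactant end of the path at ωB97M-V/def2-TZVP//B3LYP-D3(BJ)/def2-SVP in the gas phase. Its value for the whole step is a 16.5 kcal/mol reaction energy in electronic energy between the minima at the two ends of the path at ωB97M-V/def2-TZVP//B3LYP-D3(BJ)/def2-SVP in the gas phase. Against the geometry's own level, going from B3LYP-D3(BJ)/def2-SVP to ωB97M-V/def2-TZVP//B3LYP-D3(BJ)/def2-SVP, in electronic energy in the gas phase, raises the barrier, counted from the minimum at the reactant end of the path, by 7.0 kcal/mol.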